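`c1c(Cl)c[c:4]([c:3]([cH:5]1)-[n:9]1[n:10]c([c:1]([c:11]1-[n:6]1ccc[cH:8]1)C)C(=O)NC1CCCC1)[Cl:7]`

Start with the rings: a central pyrazole holds N9 and N10 side by side, a benzene ring hangs off N9 through C3, and a pyrrole sits on C11 through its N6. The carbon between C1 and N10 carries an amide whose nitrogen bears a cyclopentane ring, and C1 carries a methyl. The benzene ring has Cl7 on C4 and a further chlorine on the carbon opposite C3. Here it is: `c1c(Cl)c[c:4]([c:3]([cH:5]1)-[n:9]1[n:10]c([c:1]([c:11]1-[n:6]1ccc[cH:8]1)C)C(=O)NC1CCCC1)[Cl:7]`

Structures and energies were produced by a neural network potential, OrbMol v2. The moving part is N9-C3, with the pyrazole on one end and the chlorinated benzene ring on the other. The step is the passage of two joined aromatic rings through one plane. Around N9-C3, N10 is bare, C11 bears an aryl ring, C5 bears a hydrogen and C4 bears a chlorine. Going through the plane brings C11 past C5 and N10 past C4.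

Questions before the numbers. How far does the ring swing? What gives way in the bond angles at N9 and along the axis itself? How tight do the edges get on each side? Does the pyrrole sit still while this goes on? How tall is the barrier, and do the two ends differ?

Shape first. At the transition state the twist about N9-C3 comes to 0°; it is about 70° before the turn and about 75° after the turn. The dihedral angle C11-N9-C3-C4 measures 180° at the transition state. The angle C11-N9-C3 goes from 127° before the turn to 131° at the saddle and to 127° after the turn. N9-C3 is 1.42 Å before the turn, 1.43 Å in the transition structure and 1.42 Å after the turn. On the edge where C11 faces C5, the closest contact at the saddle point is N6···H5 at 2.16 Å. On the edge where N10 faces C4, the closest contact at the transition state is N10···Cl7 at 2.83 Å. A turn about C11-N6 comes with the motion. The potential was fitted to ωB97M-V/def2-TZVPD.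

Now the energies. Counting starts at the starting form, in gas-phase electronic energy, unless noted. Getting across costs a 7.9 kcal/mol barrier in electronic energy. The barrier comes from a single starting conformer. Adding the thermal terms gives 8.8 kcal/mol as the free energy of activation at 298 K (Grimme's treatment of low modes). End minus start is 0.1 kcal/mol in electronic energy, too little to call one the lower. The free energy of the step at 298 K comes to -0.2 kcal/mol. The passage with C11 facing C4 was not computed.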